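`c1c(ccc(c1)Cl)-c1n[nH][c:1](c1-c1ncncc1)[CH:5]1[CH2:7][CH2:3][N:2]([C@H:6]2CCC[C@@H]2O)[CH2:8][CH2:4]1`

I start with the rings. A six-membered piperidine ring sits at the centre, with N2 in it and C5 across from N2. C6 belongs to a cyclopentane ring and bonds to N2. The next carbon of that ring carries a hydroxyl group. C1 belongs to a pyrazole ring and bonds to C5. That pyrazole carries a pyrimidine ring and a chlorophenyl ring on its neighbouring carbons. Here is the drawing.

`c1c(ccc(c1)Cl)-c1n[nH][c:1](c1-c1ncncc1)[CH:5]1[CH2:7][CH2:3][N:2]([C@H:6]2CCC[C@@H]2O)[CH2:8][CH2:4]1`

I trace the moving part: C8-C4-C5-C7-C3-N2, and N2 bonds back to C8. That is the whole piperidine ring. What happens here is a piperidine ring passing out of its chair. I check both substituents next. C1 on C5 is equatorial and C6 on N2 is axial in the starting chair. A chair with an axial group need not be the lower of the ring's two chairs. I note where the numbers come from. The origin of the structures and energies is OrbMol v2 (a neural network potential).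

The forecaster took the ordinary saturated six-membered ring as its baseline, where leaving the chair meant climbing a half-chair-like crest and settling in a twist-boat above the chair. It reasoned that the ring nitrogen trimmed both costs a little, because N2 carried no hydrogens and its shorter carbon-nitrogen bonds held less torsional strain. The key point, it judged, was that this start was not the best chair: the bulky hydroxycyclopentyl group on N2 sat axial and clashed with axial hydrogens across the ring, which raised the starting point. Moving towards the twist-boat let C6 swing outward into a pseudo-equatorial, flagpole-free position, so it thought both barrier and end energy, counted from this strained start, had to shrink. It gave the pyrazole on C5 only a small penalty, perhaps a slight clash at the crest, as that group stayed roughly pseudo-equatorial. It also supposed that the hydrogen bond from the hydroxyl group to the N2 lone pair travelled with N2 and largely survived, with any weakening nudging the end upward.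

Now I read what the calculation found. The potential imitates ωB97M-V in def2-TZVPD. I want the geometry before any energy. A chair stands at the start and a twist-boat at the end. The ring's puckering amplitude is 0.54 Å in the chair, 0.57 Å in the transition structure and 0.76 Å in the twist-boat. The angle sum at N2 moves from about 335° through 339° at the saddle point to about 335°. I turn to the energies. The zero is the starting form, in gas-phase electronic energy. The path crosses a saddle point 9.4 kcal/mol above the start. One initial conformer stands behind the barrier. The step ends 6.9 kcal/mol above its start. The twist-boat sits behind a return barrier of 2.5 kcal/mol. The step stops short of the other chair, which was not computed. I set the forecast beside these numbers, crest first and end second. For the barrier the forecast was 8.5 kcal/mol, 0.9 kcal/mol too low. For end minus start the guess was 3.0 kcal/mol, 3.9 kcal/mol too low.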